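`C=C(N)/[C:8](N)=[C:7](/[C:9]#N)[NH2:5]`

The bonds to be made and broken, C8-C9 and C7-C9, stand in the drawn reaction `C=C(N)/[C:8](N)=[C:7](/[C:9]#N)[NH2:5]>>C=C(N)[C:8](N)([C:9]#N)[C-:7]=[NH2+:5]`. In this step a carbon-carbon bond forms, a carbon-carbon bond breaks, a carbon-nitrogen single bond becomes a double bond and a carbon-carbon double bond becomes a single bond; the steps of its class, steps that start from one molecule, taken from a public data set and computed anew, all share this pattern of bonds between the same elements. Of a structure only the changing bonds, and which of them have an atom in common, decide on membership; 10 non-hydrogen atoms is the largest member's size. The reactant is a neutral open-chain molecule of nine non-hydrogen atoms, with no ring. Its backbone is a chain of four carbons with two double bonds: a methylene end, a carbon bearing an amino group, then C8 and C7. C8 carries a second amino group and is joined to C7 by a double bond. C7 carries the amino nitrogen N5 and the cyano group, which is attached through its carbon C9. Neither C7 nor C8 bears a hydrogen, and each has three non-hydrogen neighbours. In the step, C7-C9 breaks and C8-C9 forms, and the cyano group ends on the neighbouring carbon. C7-N5 rises to a double bond and C7-C8 drops to a single bond. At the saddle point, three of the four labelled atoms form a ring and the other labelled atom lies outside it. In the product, C8 has four single bonds: to the amino-bearing alkene carbon, its amino group, C7 and C9. C7 has two neighbours, C8 and N5, and a formal negative charge. N5 bears two hydrogens and a formal positive charge, and the molecule stays neutral overall. In this class one molecule passes through the saddle point; level, geometries and harmonic frequencies: B3LYP-D3(BJ)/def2-SVP; an ideal gas, 298.15 K, 1 atm; barriers count from the minimum at the reactant end of the path. To the electronic barrier are added the changes in zero-point energy and thermal enthalpy and the entropy term, which is minus the temperature times the change in entropy. This step has an electronic barrier of 64.9 kcal/mol; in free energy it stands at 63.6 kcal/mol: a correction of -1.3 kcal/mol. In the 110 steps counted for this class the median correction is -1.6 kcal/mol, four in five from -2.5 kcal/mol to -0.8 kcal/mol; this step's correction lies inside that range. With only the electronic barrier of a further step in hand: take off 1.6 kcal/mol, keep 0.9 kcal/mol as margin; at least four of five counted steps lay inside. Checked on this step itself: 63.3 kcal/mol from the rule, 63.6 kcal/mol from the calculation, a distance of 0.3 kcal/mol, inside the margin.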